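`C=C/[CH:2]=[N+:8](\C)[CH2-:4].CO[CH:1]=[CH2:9]>>C=C[C@H:2]1[N:8](C)[CH2:4][C@H:1](OC)[CH2:9]1`

`CC(=O)/[CH:2]=[N+:8](\C)[CH2-:4].CO[CH:1]=[CH2:9]>>CO[C@H:1]1[CH2:4][N:8](C)[C@H:2](C(C)=O)[CH2:9]1`

Taken from left to right as drawn, the one reaction is a 1,3-dipolar cycloaddition of an azomethine ylide to an alkene and so is the other.

In the vinyl member and the acetyl member alike, the alkene on the left-hand side is methyl vinyl ether, whose methoxy group stands on C1 and whose double bond joins C1 to C9, and its partner is an azomethine ylide. In that ylide N8 carries a methyl group and a positive formal charge, a double bond joins N8 to C2, and a single bond joins N8 to C4, a methylene carbon with a negative formal charge. The right-hand side of each reaction is one molecule, a pyrrolidine: a saturated ring of five atoms, C2, N8, C4, C1 and C9. This ring has two bonds that the left-hand side lacks, C2-C9 and C4-C1. C2-N8 and C9-C1 each drop to a single bond, and the formal charges on N8 and C4 are gone. One group is changed from one member to the other, the group on C2: a vinyl group in the vinyl member, an acetyl group in the acetyl member. It is bonded directly to C2 on both sides of each reaction, and C2 is an end of the new bond C2-C9 and of C2-N8.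

What is compared throughout is the reaction energy at B3LYP-D3(BJ)/def2-SVP in the gas phase; one definition serves both members: right-hand side less left-hand side, taken between the separate, relaxed molecules of the two sides; neither kind of energy has structures of its own: structures and harmonic frequencies are those of B3LYP-D3(BJ)/def2-SVP; lower means more negative or less positive, and a lower member is named only where the two differ by more than 1.0 kcal/mol; in the zero-point-corrected energy each molecule's electronic energy is raised by the zero-point energy of its harmonic vibrations.

In electronic energy the vinyl member shows a reaction energy of -56.6 kcal/mol, the acetyl member one of -48.0 kcal/mol; the vinyl member's reaction energy is the lower of the two, by 8.6 kcal/mol.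

In the zero-point-corrected energy the reaction energy of the vinyl member is -51.9 kcal/mol and that of the acetyl member -43.7 kcal/mol; the vinyl member's reaction energy is the lower of the two, by 8.2 kcal/mol.

The acetyl member's reaction energy less the vinyl member's equals the energy of an exchange on paper, in which the acetyl member's reaction runs forwards and the vinyl member's backwards.

Between electronic energy and the zero-point-corrected energy the shifts in reaction energy are +4.7 kcal/mol for the vinyl member, +4.3 kcal/mol for the acetyl member; the difference reads +8.6 kcal/mol in electronic energy and +8.2 kcal/mol in the zero-point-corrected energy and so changes by 0.4 kcal/mol.

Within the class (381 counted pairs from 354 reactions), by size, reaction energies shift by 5.2 kcal/mol in the median and differences change by 0.3 kcal/mol; eight in ten differences change by no more than 0.6 kcal/mol; for the 298 pairs that can be ranked in electronic energy, the ranking in the zero-point-corrected energy is the same in 289, reversed in none and too close to call in 9; this pair is part of that count.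

If the pair is a new one of this class, the difference in electronic energy serves as the estimate in the zero-point-corrected energy, to within 0.6 kcal/mol eight times out of ten; the lower member stays the lower in 289 of 298 pairs that can be ranked; one reaction energy alone shifts by 5.2 kcal/mol in the median, at least double the 0.3 kcal/mol of a difference; what is measured is the change of the kind of energy, not the error of the harmonic treatment.

In this pair the difference changes by 0.4 kcal/mol, within the rule's 0.6 kcal/mol; in electronic energy as in the zero-point-corrected energy, the lower reaction energy belongs to the vinyl member.

How often such an estimate holds was counted on some computed cases of the class; for further cases it may hold less often.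

With the geometries unchanged, a better level, ωB97M-V/def2-TZVP, gives electronic reaction energies of -66.1 kcal/mol for the vinyl member and -55.5 kcal/mol for the acetyl member.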